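In `FC(F)(F)/[CH:7]=[CH:9]/[CH:3]=[CH2:2].O=C/[CH:5]=[CH:6]/C(F)(F)F>>O=C[C@H:5]1[CH2:2][CH:3]=[CH:9][C@@H:7](C(F)(F)F)[C@@H:6]1C(F)(F)F`, a trifluoromethyl group sits on C7, one end of an open-chain diene, and the other end of that diene, C2, is a bare methylene carbon. The two inner carbons of the diene, C9 and C3, carry one hydrogen each and no other group. The partner is an unsaturated aldehyde, an alkene with its two groups trans across C5-C6: the formyl group stands on C5 and another trifluoromethyl group stands on C6. On the path taken here, the formyl group is endo, towards the two inner carbons of the diene, and s-cis, with its oxygen on the same side of its bond to C5 as the double bond C5-C6. Two new carbon-carbon bonds form: C2-C5 joins the methylene end to the carbon with the formyl group, and C7-C6 joins the two carbons that carry trifluoromethyl groups. C5-C6 drops to a single bond. In the diene, C2-C3 and C9-C7 each drop to a single bond, and C3-C9 rises to a double bond. The product holds a new ring of six carbon atoms. On it, C5 bears the formyl group, its neighbour C6 and the next carbon C7 each bear a trifluoromethyl group, and C2 is a ring methylene. This reaction's class has a card (the numbers of one class's reactions, counted together), which rests on 38 reactions of our own computing; each is, as drawn, a Diels-Alder reaction; without exception they pair a 1-substituted open-chain diene with an (E)-1,2-disubstituted alkene; the card takes, of each reaction, the path that puts the dienophile's carbonyl, cyano or nitro group on its double bond endo (under the diene, towards its two inner carbons) and places the carbon that bears it 1,3 to the diene's substituted carbon on the new ring; they have 12 to 16 non-hydrogen atoms in all. Energies are electronic energies at ωB97M-V/def2-TZVP//B3LYP-D3(BJ)/def2-SVP in the gas phase; a barrier counts from the separated molecules. Half of the card's barriers lie under 18.3 kcal/mol, half over it; the middle eight tenths reach from 15.3 kcal/mol to 22.7 kcal/mol. The card checks itself: one member is left out and estimated by the median of the rest, and so each in turn; the mean miss is 2.2 kcal/mol, and for 53% of the members the estimate comes within two kcal/mol. The card's estimate for this reaction, made without it, comes to 18.4 kcal/mol. Computed, this reaction's barrier comes to 18.0 kcal/mol. Held against the range that eight in ten of the card's barriers fill, this barrier lies inside it. At 0.4 kcal/mol too high, the estimate's miss is smaller than the card's mean error of 2.2 kcal/mol. The two forming bonds go by length on the card: the shorter of each reaction with the shorter ones, the longer with the longer; at the saddle point, the card has the shorter forming bond (C7-C6 here) between 2.13 Å and 2.23 Å in eight of ten reactions and estimates 2.20 Å; calculated: 2.22 Å; the card has the longer forming bond (C2-C5 here) between 2.23 Å and 2.36 Å in eight of ten reactions and estimates 2.30 Å; calculated: 2.32 Å.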